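`CC[CH:2]=[C:6]=O.Fc1cc(F)cc([CH:4]=[O:5])c1`

C2-C4 and C6-O5 have to be made, and C2-C6 and C4-O5 each have to drop to a single bond, in this step: `CC[CH:2]=[C:6]=O.Fc1cc(F)cc([CH:4]=[O:5])c1>>CC[C@H:2]1[C:6](=O)[O:5][C@@H:4]1c1cc(F)cc(F)c1`. The step drawn here, read from left to right, is a [2+2] cycloaddition of a ketene with a carbonyl compound to a beta-lactone.

The ketene is `CC[CH:2]=[C:6]=O`, a chain of four carbons ending in a carbonyl oxygen. Its terminal carbon C6 carries two double bonds, one to that oxygen and one to C2. C2 bears one hydrogen and an ethyl group. The partner is the aldehyde `[O:5]=[CH:4]c1cc(F)cc(F)c1`. Its carbonyl carbon C4 bears one hydrogen and a benzene ring, and O5 is its carbonyl oxygen. That benzene ring carries two fluorines, both meta to C4.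

The product is `CC[C@H:2]1[C:6](=O)[O:5][C@@H:4]1c1cc(F)cc(F)c1`, which contains a four-membered ring of three carbons and one oxygen. Inside that ring, O5 is an ester oxygen between C4 and C6, and C6 is the ester carbonyl carbon, with its double bond to an oxygen outside the ring. C2 stands between C6 and C4 and bears the ethyl group and one hydrogen. C4 bears the difluorinated benzene ring and one hydrogen. C2 and C4 are both stereocentres, each with its configuration written into the product as drawn. Every atom of the ketene and the aldehyde stands in the product, and the drawing shows no by-product.

The comparison is of electronic energies in the gas phase; a reaction energy is the difference between the separate, relaxed molecules of the two sides; only the level of the energy changes: the geometries are those of B3LYP-D3(BJ)/def2-SVP. The reaction energy of this step is -30.8 kcal/mol at B3LYP-D3(BJ)/def2-SVP, -24.8 kcal/mol at B3LYP-D3(BJ)/def2-TZVP: the reaction energy shifts by +6.0 kcal/mol. For this class (383 counted steps), the shift has its median at +6.3 kcal/mol; +5.4 kcal/mol to +7.4 kcal/mol holds eight of ten; this step, one of those counted, lies inside that span. With a further step of this class in hand, the estimate of the reaction energy at B3LYP-D3(BJ)/def2-TZVP is the value at B3LYP-D3(BJ)/def2-SVP plus 6.3 kcal/mol, give or take 1.1 kcal/mol, as far as that span reaches from the median; the margin tells how well the one level can stand in for the other in this class, not how accurate either is. For this step the rule yields -30.8 kcal/mol plus 6.3 kcal/mol, that is -24.5 kcal/mol; at B3LYP-D3(BJ)/def2-TZVP the calculation gives -24.8 kcal/mol; the difference, 0.3 kcal/mol, is inside the margin. B3LYP-D3(BJ)/def2-TZVP puts this step's reaction energy too high: on the same geometries ωB97M-V/def2-TZVP gives -32.5 kcal/mol.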